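The forecaster's first thought on seeing `Fc1cccc([C:2](=[O:3])[CH2:8][B:9]2OCCCO2)c1>>Fc1cccc([C:2]([O:3][B:9]2OCCCO2)=[CH2:8])c1` was that the step should have a clear driving force. The step drawn here, read from left to right, is a 1,3-shift of boron from carbon to oxygen in an alpha-boryl ketone.

Now read the drawing with me. On the left, C2 is a ketone carbon, double-bonded to O3 and joined to an aryl ring that carries a fluorine in the meta position. C2 is also joined to C8, a methylene carbon, and C8 carries B9. The ring with two oxygens in it has six members. On the right, B9 sits on O3 and C8 is a terminal methylene end. So B9-O3 forms and B9-C8 breaks, while C8-C2 rises to a double bond and C2-O3 drops to a single bond.

What driving force did the forecaster have in mind? The forecaster reasoned that a boron-oxygen bond would be much stronger than a boron-carbon bond. It expected the new carbon-carbon double bond, conjugated with the aryl ring, to cost little. The step should therefore run distinctly downhill.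

How high should the climb be? The forecaster reasoned that the two ring oxygens would donate into the empty orbital on boron. That donation should weaken the first grip of boron on the carbonyl oxygen and raise the barrier. The meta fluorine was thought to have little net effect on the barrier. The forecaster judged the final figure from how a boron ester would typically migrate between carbon and oxygen.

And what would you see at the top? The forecaster pictured boron partly bonded to both carbon and oxygen. The breaking bond should be stretched, and the forming bond should still be long. The forecaster concluded that both bonds would stand about midway between made and broken, which would make the transition state central.

Let us turn to the calculation, and one convention comes along with it: unless the sentence names something else, read every energy as free energy (harmonic, 1 M) at ωB97M-V/def2-TZVP on geometries from B3LYP-D3(BJ)/def2-SVP in the gas phase and every barrier as measured from the minimum at the reactant end of the path. What does the path look like? The path runs in one stage, through a saddle point with a single imaginary frequency of 494i cm-1. And the height of that saddle point? The calculation gives a barrier of 25.3 kcal/mol at ωB97M-V/def2-TZVP//B3LYP-D3(BJ)/def2-SVP in the gas phase, in free energy (harmonic, 1 M), above the minimum at the reactant end of the path. The blind forecast of 26.0 kcal/mol for the barrier in free energy (harmonic, 1 M) above the minimum at the reactant end of the path at ωB97M-V/def2-TZVP//B3LYP-D3(BJ)/def2-SVP in the gas phase was 0.7 kcal/mol too high, which counts as a hit.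

Now take the bond to carbon. The path opens with B9-C8 measuring 1.58 Å at the reactant end of the path. Then comes B9-C8 measuring 1.88 Å at the transition state. The forecast of 2.05 Å for B9-C8 was 0.17 Å too long.

What about the bond to oxygen? The path closes with B9-O3 measuring 1.37 Å at the product end of the path. The optimised transition state has B9-O3 measuring 1.57 Å at the transition state. The forecast of 1.80 Å for B9-O3 was 0.23 Å too long.

Which motions make up the crossing itself? B9-C8 makes up 74% of the stretching of the two forming and breaking bonds in the imaginary mode, and B9-O3 makes up 26% of the stretching of the two forming and breaking bonds in the imaginary mode.

For the remaining question you need a yardstick: bond orders are Wiberg bond orders in the IAO basis and charges are IAO charges, at B3LYP-D3(BJ)/def2-SVP. Start with the charges on the three atoms that matter most to you here. For boron, you have a charge of 0.50 e on B9 at the reactant end of the path and a charge of 0.55 e on B9 at the transition state. For the methylene carbon, the pair is a charge of -0.45 e on C8 at the reactant end of the path and a charge of -0.46 e on C8 at the transition state. For the carbonyl oxygen, the pair is a charge of -0.41 e on O3 at the reactant end of the path and a charge of -0.39 e on O3 at the transition state.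

Now the bonds. The calculation assigns a B9-O3 bond order of 0.65 and a B9-C8 bond order of 0.51. Inside the carbon framework and its oxygen you find a C8-C2 bond order of 1.30 and a C2-O3 bond order of 1.31. So how far have the two bonds come? B9-O3 stands at 60% of its change in bond order, and B9-C8 stands at 45% of its change in bond order. The two forming and breaking bonds have made 53% of their change in bond order on average, with a synchronicity of 0.86 at the transition state. The blind forecast that the transition state would be central holds: the saddle point is central.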